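`C/[N+:2]([CH2-:9])=[CH:5]/C#N.CS[C:6]#[CH:7]`

Before any number is trusted, it has to be clear what happens. Two new bonds are needed: C5-C6 forms and C9-C7 forms. The partners are `C/[N+:2]([CH2-:9])=[CH:5]/C#N` and `CS[C:6]#[CH:7]`. C5 carries the cyano group and C9 is the methylene end, both attached to N2. C6 carries the methylthio group and C7 is the terminal carbon of the triple bond. In the same step C6-C7 drops to a double bond and N2-C5 to a single bond, and the outcome is the five-membered ring of `CS[C:6]1=[CH:7][CH2:9][N:2](C)[C@@H:5]1C#N`.

How high is the barrier of this step? And which quantity is meant by that word, counted from where? The convention has to be fixed at the outset: what follows is electronic energy at ωB97M-V/def2-TZVP on geometries from B3LYP-D3(BJ)/def2-SVP in the gas phase wherever nothing else is named, with each barrier counted from the separated molecules.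

With that fixed, the saddle point has a barrier in electronic energy above the separated molecules at ωB97M-V/def2-TZVP//B3LYP-D3(BJ)/def2-SVP in the gas phase that comes to 0.8 kcal/mol. This is the bare quantity. What does the vibrational ground state do to it? The computed answer is a barrier in electronic energy with zero-point energy above the separated molecules at ωB97M-V/def2-TZVP//B3LYP-D3(BJ)/def2-SVP in the gas phase that comes to 1.9 kcal/mol. What comes with thermal terms? The same saddle point then shows a barrier in enthalpy above the separated molecules at ωB97M-V/def2-TZVP//B3LYP-D3(BJ)/def2-SVP in the gas phase that comes to 1.5 kcal/mol.

Which quantity enters a rate expression? The free energy of activation is the difference in free energy between the transition state and the chosen starting point. In the harmonic treatment the calculation finds a barrier in free energy (harmonic, 1 atm) above the separated molecules at ωB97M-V/def2-TZVP//B3LYP-D3(BJ)/def2-SVP in the gas phase that comes to 14.7 kcal/mol. How are the soft vibrations handled? With the other treatment of them one obtains a barrier in free energy (low modes after Grimme, 1 atm) above the separated molecules at ωB97M-V/def2-TZVP//B3LYP-D3(BJ)/def2-SVP in the gas phase that comes to 15.0 kcal/mol. Which standard state is meant? Changing it leads to a barrier in free energy (low modes after Grimme, 1 M) above the separated molecules at ωB97M-V/def2-TZVP//B3LYP-D3(BJ)/def2-SVP in the gas phase that comes to 13.1 kcal/mol.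

One question remains: where does the count begin? The two molecules form a complex ahead of the saddle point, and that complex is a starting point of its own. Counted from it, the step has a barrier in electronic energy above the complex of the two partners at ωB97M-V/def2-TZVP//B3LYP-D3(BJ)/def2-SVP in the gas phase that comes to 5.8 kcal/mol. And with the thermal terms and the soft vibrations treated as above? From that same zero the computed value is a barrier in free energy (low modes after Grimme, 1 atm) above the complex of the two partners at ωB97M-V/def2-TZVP//B3LYP-D3(BJ)/def2-SVP in the gas phase that comes to 7.4 kcal/mol.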